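How high is the barrier of the step `O=[C:5]=[CH:2]F.N#Cc1cccc([CH:4]=[O:8])c1>>N#Cc1cccc([C@@H:4]2[C@@H:2](F)[C:5](=O)[O:8]2)c1`, and on what does that number depend?

On the ketene, C2 carries a fluorine and a hydrogen and is double-bonded to C5, which also holds a doubly bonded oxygen. On the aldehyde, C4 carries a hydrogen and an aryl ring with a cyano group in the meta position, and it is double-bonded to O8. C2-C4 forms and C5-O8 forms. C2-C5 drops to a single bond, and so does C4-O8. The product contains a four-membered ring. As drawn, from left to right, this step is a [2+2] cycloaddition of a ketene with a carbonyl compound to a beta-lactone.

The forecaster pictured a concerted, highly asynchronous addition through a zwitterionic transition state. It thought the fluorine on C2 should lower the barrier somewhat. The forecaster reasoned that an uncatalysed addition of this kind should be slow. The forecaster argued that a polar transition state with no solvation should keep the barrier from being lower. For the energy of the whole step, the forecaster reasoned that trading two pi bonds for two sigma bonds should pay strongly. The four-membered ring was expected to take back part of that gain.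

As a convention, barriers are counted from the separated molecules; unless something else is named they are given in electronic energy, in the gas phase, at ωB97M-V/def2-TZVP//B3LYP-D3(BJ)/def2-SVP. For the step as drawn, the calculation has a barrier in electronic energy above the separated molecules at ωB97M-V/def2-TZVP//B3LYP-D3(BJ)/def2-SVP in the gas phase that comes to 11.7 kcal/mol. The blind forecast of 26.0 kcal/mol for the barrier in electronic energy above the separated molecules at ωB97M-V/def2-TZVP//B3LYP-D3(BJ)/def2-SVP in the gas phase came out 14.3 kcal/mol too high.

A barrier needs a starting point, and two partners offer two of them. The other choice brings a barrier in electronic energy above the complex of the two partners at ωB97M-V/def2-TZVP//B3LYP-D3(BJ)/def2-SVP in the gas phase that comes to 17.0 kcal/mol. Counted from the complex of the two partners the barrier in electronic energy at B3LYP-D3(BJ)/def2-SVP in the gas phase is 7.4 kcal/mol higher than counted from the separated molecules. Keep basis-set superposition in mind: with a double-zeta basis, partners that sit close use each other's basis functions, so the complex and the saddle point both come out a few kcal/mol too low relative to the separated molecules.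

The level of theory can vary too, with the geometries kept as they are. Side by side, with the saddle point and the minima on both sides kept as optimised at B3LYP-D3(BJ)/def2-SVP, the barrier in electronic energy above the separated molecules in the gas phase comes to 6.3 kcal/mol at B3LYP-D3(BJ)/def2-SVP, 9.5 kcal/mol at B3LYP/6-31G(d), 5.4 kcal/mol at B3LYP-D3(BJ)/6-31G(d), 12.3 kcal/mol at M06-2X/def2-TZVP and 11.7 kcal/mol at ωB97M-V/def2-TZVP. Each value can then be set against the one from the level of the geometries. Taking them in turn, in electronic energy in the gas phase, the change from B3LYP-D3(BJ)/def2-SVP to B3LYP/6-31G(d)//B3LYP-D3(BJ)/def2-SVP raises the barrier, counted from the separated molecules, by 3.2 kcal/mol. Next, in electronic energy in the gas phase, the change from B3LYP-D3(BJ)/def2-SVP to B3LYP-D3(BJ)/6-31G(d)//B3LYP-D3(BJ)/def2-SVP moves the barrier, counted from the separated molecules, by 0.9 kcal/mol, which counts as about the same. Last of the three, in electronic energy in the gas phase, the change from B3LYP-D3(BJ)/def2-SVP to M06-2X/def2-TZVP//B3LYP-D3(BJ)/def2-SVP raises the barrier, counted from the separated molecules, by 6.0 kcal/mol.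

What remains is where the step leads. The path ends with a reaction energy in electronic energy between the minima at the two ends of the path at ωB97M-V/def2-TZVP//B3LYP-D3(BJ)/def2-SVP in the gas phase that comes to -36.2 kcal/mol. The same span also carries a reaction energy in electronic energy between the minima at the two ends of the path at B3LYP-D3(BJ)/def2-SVP in the gas phase that comes to -32.2 kcal/mol. The final figure is a reaction energy in electronic energy between the separate, relaxed molecules of the two sides at ωB97M-V/def2-TZVP//B3LYP-D3(BJ)/def2-SVP in the gas phase that comes to -41.6 kcal/mol. The blind forecast of -30.0 kcal/mol for the reaction energy in electronic energy between the separate, relaxed molecules of the two sides at ωB97M-V/def2-TZVP//B3LYP-D3(BJ)/def2-SVP in the gas phase came out 11.6 kcal/mol too high.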